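In `N[C:3](=O)[N+:6]([C:8](=[CH2:4])[CH2-:1])=[CH2:2]>>N[C:3](=O)[CH2:1][C:8](=[CH2:4])[N:6]=[CH2:2]`, where C1-C3 has to be made and C3-N6 broken, what does the step do to its atoms, and what barrier does it have in two kinds of calculation?

The bonds that change in this step: a carbon-carbon bond forms and a carbon-nitrogen bond breaks; the members of its class, steps that start from one molecule, drawn from a public data set and recomputed here, share this pattern. Of a structure only the changing bonds, and which of them have an atom in common, decide on membership; 10 non-hydrogen atoms is the largest member's size.

The reactant is a neutral molecule with two formal charges of opposite sign: N6 carries the positive charge and C1, a methylene carbon, the negative one. N6 has three neighbours. C2 is a methylene carbon joined to it by a double bond, C8 is joined to it by a single bond, and C3, the carbon of an amide group with its carbonyl oxygen and its amino group, is joined to it by a single bond. C8 bears two further carbons: the charged methylene C1 on a single bond and the methylene C4 on a double bond. The chain N6, C8, C1 therefore has the amide carbon on one end and the negative charge on the other. C1-C3 forms between these ends, and C3-N6 breaks. The product carries no formal charges: its new bond places the amide group on C1, which now stands between C3 and C8, and N6 is an imine nitrogen bearing C8 and C2.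

On geometries from B3LYP-D3(BJ)/def2-SVP throughout: electronic energies in the gas phase, with barriers from the minimum at the reactant end of the path. 15.1 kcal/mol at M06-2X/def2-TZVP, 13.8 kcal/mol at ωB97M-V/def2-TZVP: this step's barrier moves by -1.3 kcal/mol between the two. The class's own record, 155 steps computed alike: a median move of -0.4 kcal/mol, eight of ten from -1.3 kcal/mol to +1.2 kcal/mol: this step lies at the lower edge of that span. A small median move, -0.4 kcal/mol: the allowance is what to mind; what carries over to a next step computed alike is the barrier at M06-2X/def2-TZVP plus the class's median, with an allowance of 1.6 kcal/mol, as an estimate of the barrier at ωB97M-V/def2-TZVP: the sum lay that near in eight of ten or more of the steps counted. If nothing is added, this step's barrier at M06-2X/def2-TZVP is 1.3 kcal/mol off the one at ωB97M-V/def2-TZVP; adding the median gives 14.7 kcal/mol and leaves 0.9 kcal/mol: within the allowance. The 155 steps counted include this step.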